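Notes to self, starting from what is drawn. In `C/[N+:4]([CH2-:7])=[CH:6]/C`, N4 carries a methyl group and is bonded to two carbons: C7, a bare methylene end, and C6, which bears a methyl group and is drawn double-bonded to N4. In `C[C:8]#[C:3]c1cccnc1`, the triple bond runs between C3, which bears the pyridyl ring, and C8, which bears a methyl group. Each molecule has two different ends, so there are two ways to pair them.

Path 1 is `C/[N+:4]([CH2-:7])=[CH:6]/C.C[C:8]#[C:3]c1cccnc1>>C[N:4]1[CH2:7][C:3](c2cccnc2)=[C:8](C)[C@H:6]1C`: C6-C8 forms and C7-C3 forms. Path 2 is `C/[N+:4]([CH2-:7])=[CH:6]/C.C[C:8]#[C:3]c1cccnc1>>C[N:4]1[CH2:7][C:8](C)=[C:3](c2cccnc2)[C@H:6]1C`: C6-C3 forms and C7-C8 forms. On both paths C6-N4 drops to a single bond and a ring of five atoms closes, made up of N4, C6, C7, C3 and C8. In both products C3 and C8 are joined by a double bond in that ring.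

The forecaster reasoned that the methyl group on C6 would push the larger coefficient of the filled frontier orbital onto C7, and that C7 would be the more nucleophilic end. The forecaster argued that the pyridyl ring on C3 would make C8 the better site for nucleophilic attack, because the developing charge would then be delocalized from C3 into the ring. The forecaster expected that matching C7 with C8 would give path 2 the lower barrier.

Here the level is ωB97M-V/def2-TZVP//B3LYP-D3(BJ)/def2-SVP in the gas phase, energies are told in electronic energy and a barrier is measured from the separated molecules, save where something else is named. The blind forecast that path 2 would have the lower barrier does not hold: the barrier in electronic energy above the separated molecules at ωB97M-V/def2-TZVP//B3LYP-D3(BJ)/def2-SVP in the gas phase on path 1, 2.9 kcal/mol, and that on path 2, 2.3 kcal/mol, are about the same. The barrier in electronic energy above the separated molecules at ωB97M-V/def2-TZVP//B3LYP-D3(BJ)/def2-SVP in the gas phase of path 2 and that of path 1 lie 0.6 kcal/mol apart, which counts as about the same. Path 2 and path 1 lie too close to name a winner.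

Now the transition states themselves, where the reacting atoms form a ring of five atoms on either path. By bond order is meant the Wiberg bond order in the IAO basis, by charge the IAO charge, at B3LYP-D3(BJ)/def2-SVP. The transition state is early in both paths. Take the forming bonds C6-C8 and C7-C3: on average the two forming bonds stand at 21% of their change in bond order at the transition state of path 1. Now C6-C3 and C7-C8: on average the two forming bonds stand at 20% of their change in bond order at the transition state of path 2. How evenly do the two forming bonds move on each path? The synchronicity at the transition state of path 1, 0.82, is larger than that at the transition state of path 2, 0.72.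

For the charges, start from C6, the methyl-bearing end: the charge on C6 at the transition state of path 1, -0.12 e, is more negative than that at the transition state of path 2, -0.09 e. The methylene end shows C7 with a charge of -0.29 e at the transition state of path 1 and C7 with a charge of -0.31 e at the transition state of path 2. The two carbons of the triple bond show C8 with a charge of -0.06 e at the transition state of path 1 and C3 with a charge of -0.11 e. Their counterparts show C8 with a charge of -0.05 e at the transition state of path 2 and C3 with a charge of -0.12 e.

Then the products. In `C[C:8]1=[C:3](c2cccnc2)[CH2:7][N:4](C)[C@@H:6]1C`, C6 is bonded to C8, the methyl-bearing ring carbon. In `C[C:8]1=[C:3](c2cccnc2)[C@@H:6](C)[N:4](C)[CH2:7]1`, C6 is bonded to C3, the ring carbon with the pyridyl group. The reaction energy in electronic energy between the separate, relaxed molecules of the two sides at ωB97M-V/def2-TZVP//B3LYP-D3(BJ)/def2-SVP in the gas phase on path 1, -83.6 kcal/mol, and that on path 2, -83.7 kcal/mol, are about the same.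

Last question: how far do the barriers hang on the level? The barrier in electronic energy above the separated molecules at B3LYP-D3(BJ)/def2-SVP in the gas phase on path 2, -2.0 kcal/mol, is lower than that on path 1, -0.8 kcal/mol.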